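The dipole `COC(=O)[N-:4][N+:8](C)=[CH2:3]` has a methylene carbon, C3, double-bonded to N8, which carries a methyl group and a formal positive charge. N4, with the formal negative charge, carries the methyl ester group. It meets one of two alkenes, `C1CC1[CH:7]=[CH2:9]` or `O=C(C(F)(F)F)[CH:7]=[CH2:9]`. In each alkene C9 is a bare methylene end, and C7 bears the group that varies: a cyclopropyl ring in one, a trifluoroacetyl group in the other.

The reaction as drawn for the cyclopropyl member is `COC(=O)[N-:4][N+:8](C)=[CH2:3].C1CC1[CH:7]=[CH2:9]>>COC(=O)[N:4]1[N:8](C)[CH2:3][CH2:9][C@H:7]1C1CC1`. C3-C9 forms and N4-C7 forms, closing a ring. C3-N8 drops to a single bond, and C9-C7 drops to a single bond as well. The varied group sits directly on an atom that gains a bond, and next to C9, the atom that gains the other. What does this one change do to the barrier? And what becomes of each new bond at the transition state?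

The barrier comes before anything else. Unless the sentence names something else, read every energy as electronic energy at ωB97M-V/def2-TZVP on geometries from B3LYP-D3(BJ)/def2-SVP in the gas phase and every barrier as measured from the separated molecules. Between the two alkenes, from the cyclopropyl member to the trifluoroacetyl member the barrier in electronic energy above the separated molecules at ωB97M-V/def2-TZVP//B3LYP-D3(BJ)/def2-SVP in the gas phase goes down by 8.2 kcal/mol, from 8.5 kcal/mol to 0.3 kcal/mol.

Now the transition states, each of them endo in the calculation. Charges are IAO charges and bond orders are Wiberg bond orders in the IAO basis, at B3LYP-D3(BJ)/def2-SVP. The varied group stands on C7. The bond to look at now is N4-C7. How long is it in each member? N4-C7 at the transition state of the cyclopropyl member, 2.43 Å, is shorter than that bond at the transition state of the trifluoroacetyl member, 2.56 Å.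

And the other new bond, at the methylene end of the alkene? For this one, C3-C9 at the transition state of the trifluoroacetyl member, 2.07 Å, is shorter than that bond at the transition state of the cyclopropyl member, 2.13 Å.

Which of the two new bonds has come further within each member? The optimised structures answer member by member: C3-C9 is further along than N4-C7 at the transition state of the cyclopropyl member, and at the transition state of the trifluoroacetyl member, C3-C9 is further along than N4-C7. Where on the path do these saddle points stand? Here the transition state is early in both members.

Where does each step end? The cyclopropyl member comes to a reaction energy of -48.6 kcal/mol in electronic energy between the separate, relaxed molecules of the two sides at ωB97M-V/def2-TZVP//B3LYP-D3(BJ)/def2-SVP in the gas phase for the cyclopropyl member. The trifluoroacetyl member comes to a reaction energy of -47.6 kcal/mol in electronic energy between the separate, relaxed molecules of the two sides at ωB97M-V/def2-TZVP//B3LYP-D3(BJ)/def2-SVP in the gas phase for the trifluoroacetyl member.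

What charge sits on each reacting atom? At C7, the carbon with the varied group, the charge on C7 at the transition state of the trifluoroacetyl member, -0.20 e, is more negative than that at the transition state of the cyclopropyl member, -0.08 e. At the two ends of the dipole, the charge on N4 at the transition state of the cyclopropyl member, -0.34 e, is more negative than that at the transition state of the trifluoroacetyl member, -0.28 e, and the charge on C3 at the transition state of the cyclopropyl member, -0.16 e, is more positive than that at the transition state of the trifluoroacetyl member, -0.19 e. At the methylene end of the alkene, the charge on C9 at the transition state of the trifluoroacetyl member, -0.24 e, is more positive than that at the transition state of the cyclopropyl member, -0.32 e.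

Does the charge on C9 go along with the barrier here?

In this pair the lower barrier in electronic energy above the separated molecules at ωB97M-V/def2-TZVP//B3LYP-D3(BJ)/def2-SVP in the gas phase goes with the less negative charge on C9 at the transition state.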